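In `C1CC1[C:4]([CH2:8][CH2:2][CH:1]=[CH2:3])=[CH2:6]>>C1CC1[C:4](=[CH2:8])[CH2:6][CH2:3][CH:1]=[CH2:2]`, a cyclopropyl group sits on C4, and the five other reacting carbons bear hydrogen alone as substituents. As drawn, from left to right, this step is a Cope rearrangement. The molecules on the two sides of this step are the same, though atoms have changed places: the step is degenerate. The reactant `C=CCCC(=C)C1CC1` is an open-chain diene: C4 bears the cyclopropyl group and a double bond to the terminal methylene C6, and it is joined through the methylene C8 to the methylene C2. C2 is bonded to C1, which carries one hydrogen and a double bond to the terminal methylene C3. The single bond C2-C8 breaks, C3-C1 drops to a single bond, and C4-C6 drops to a single bond. In the product `C=CCCC(=C)C1CC1`, the new bond C3-C6 links the two former methylene ends, C8-C4 and C1-C2 are the double bonds, and C8 and C2 are the terminal methylenes. In this class one molecule passes through the saddle point; level, geometries and harmonic frequencies: B3LYP-D3(BJ)/def2-SVP, gas phase; both barriers count from the reactant at its lowest located minimum. The energy that vibrations keep at absolute zero, the zero-point energy, differs between starting point and saddle point: that difference is added to the electronic barrier. For this step the calculation gives 32.3 kcal/mol in electronic energy and 31.3 kcal/mol with zero-point energy: its correction is -1.0 kcal/mol. -1.1 kcal/mol is the median correction over 506 of the class's steps, and -1.5 kcal/mol to -0.5 kcal/mol holds four in five of them; the step told here lies inside that range. An estimate for a further step of the class: its electronic barrier with 1.1 kcal/mol taken off, give or take 0.6 kcal/mol; at least four counted steps in five bear that out. Tried on this step: 32.3 kcal/mol with 1.1 kcal/mol taken off comes to 31.2 kcal/mol; the calculation gives 31.3 kcal/mol: 0.1 kcal/mol off, inside the margin.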